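In `[CH2:7]=[C:1]=O` the central carbon C1 carries the oxygen and the terminal carbon C7 carries two hydrogens. In `O=[C:9]=[CH:6]F` the central carbon C9 carries the oxygen and the terminal carbon C6 carries fluorine and one hydrogen. C7-C9 forms, C1-C6 forms, C7-C1 drops to a single bond and C6-C9 drops to a single bond. The product `O=C1CC(=O)C1F` has a four-membered ring with two carbonyl groups opposite each other. The step drawn here, read from left to right, is a [2+2] cycloaddition of two ketenes to a cyclobutane-1,3-dione.

The forecaster reasoned that a nucleophilic terminal carbon would meet an electrophilic central carbon in each new bond and that this pairing of polarities would ease the step. It also expected a cost from bending two cumulated systems and bringing them together, and it thought that building the ring would add to that cost. The forecaster thought that fluorine on C6 would slightly slow C1-C6 and would make C9 more electrophilic toward C7, and it judged that the two effects would largely cancel. The forecaster argued that trading two cumulated double bonds for two single bonds and two ordinary carbonyl groups would be favourable even after paying for the four-membered ring. It reasoned that fluorine on a saturated ring carbon next to a carbonyl group would recover the cost of fluorine on a cumulated carbon.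

For the energies, barriers are counted from the separated molecules; unless something else is named they are given in electronic energy, in the gas phase, at ωB97M-V/def2-TZVP//B3LYP-D3(BJ)/def2-SVP. For the climb to the saddle point, the calculation gives a 9.6 kcal/mol barrier in electronic energy above the separated molecules at ωB97M-V/def2-TZVP//B3LYP-D3(BJ)/def2-SVP in the gas phase. The blind forecast of 27.0 kcal/mol for the barrier in electronic energy above the separated molecules at ωB97M-V/def2-TZVP//B3LYP-D3(BJ)/def2-SVP in the gas phase was 17.4 kcal/mol too high. For the whole step the calculation arrives at a -33.7 kcal/mol reaction energy in electronic energy between the separate, relaxed molecules of the two sides at ωB97M-V/def2-TZVP//B3LYP-D3(BJ)/def2-SVP in the gas phase. The blind forecast of -32.0 kcal/mol for the reaction energy in electronic energy between the separate, relaxed molecules of the two sides at ωB97M-V/def2-TZVP//B3LYP-D3(BJ)/def2-SVP in the gas phase was 1.7 kcal/mol too high, which counts as a hit.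

A barrier also depends on where its count begins. From a second starting point, the climb comes out as an 11.8 kcal/mol barrier in electronic energy above the complex of the two partners at ωB97M-V/def2-TZVP//B3LYP-D3(BJ)/def2-SVP in the gas phase.

The level of theory is the next thing to vary, and the barrier in electronic energy above the separated molecules in the gas phase, always with the saddle point and the minima on both sides as optimised at B3LYP-D3(BJ)/def2-SVP, comes to 5.9 kcal/mol at B3LYP-D3(BJ)/def2-SVP, 4.2 kcal/mol at B3LYP-D3(BJ)/6-31G(d), 8.9 kcal/mol at ωB97X-D/def2-SVP, 9.2 kcal/mol at ωB97X-D/def2-TZVP and 9.6 kcal/mol at ωB97M-V/def2-TZVP. As single changes, going from B3LYP-D3(BJ)/def2-SVP to B3LYP-D3(BJ)/6-31G(d)//B3LYP-D3(BJ)/def2-SVP, in electronic energy in the gas phase, lowers the barrier, counted from the separated molecules, by 1.7 kcal/mol. Going from B3LYP-D3(BJ)/def2-SVP to ωB97X-D/def2-SVP//B3LYP-D3(BJ)/def2-SVP, in electronic energy in the gas phase, raises the barrier, counted from the separated molecules, by 3.0 kcal/mol. Going from B3LYP-D3(BJ)/def2-SVP to ωB97X-D/def2-TZVP//B3LYP-D3(BJ)/def2-SVP, in electronic energy in the gas phase, raises the barrier, counted from the separated molecules, by 3.3 kcal/mol.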